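Start with the groups at the reacting atoms in `C[C:1](C)=[O+:2][O-:8].C1COC(C[OH:6])O1>>C[C:1](C)([O:2][OH:8])[O:6]CC1OCCO1`: two methyl groups sit on C1, and next to O6 stands a methylene carbon. As drawn, from left to right, this step is an addition of the O-H bond of a single water or alcohol molecule across a carbonyl oxide, computed in the gas phase. What is the left-hand partner? It is the carbonyl oxide `C[C:1](C)=[O+:2][O-:8]`, where you see C1 double-bonded to O2, which carries the formal positive charge, and O8 at the end of the chain with the formal negative charge. And the other partner? It is the alcohol `[OH:6]CC1OCCO1`: O6 holds H6, and its methylene carbon is attached to a ring carbon lying between the two oxygens of a five-membered ring of three carbons and two oxygens. Now turn to the right-hand side, the product `C[C:1](C)([O:2][OH:8])[O:6]CC1OCCO1`. Which bonds are new there? You find C1-O6, which joins the two molecules, and O8-H6, and O8 with H6 ends a hydroperoxy group on C1. Which bond is gone? It is O6-H6: H6 passes from O6 to O8. C1-O2 drops to a single bond, and O2 and O8 bear no formal charge on this side.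

All energies are electronic energies in the gas phase; reaction energies are differences between the separate, relaxed molecules of the two sides; the two levels differ in how the energy is computed, not in the structures: the geometries are those of B3LYP-D3(BJ)/def2-SVP. The reaction energy of this step is -47.3 kcal/mol at M06-2X/def2-TZVP, -46.3 kcal/mol at ωB97M-V/def2-TZVP; the shift is +1.0 kcal/mol. In this class, with 95 steps counted, the same change of level shifts the reaction energy by +1.6 kcal/mol in the median, by +0.5 kcal/mol to +2.2 kcal/mol in eight of ten; this step, one of those counted, lies inside that span. Given a further step of the class, add 1.6 kcal/mol to its reaction energy at M06-2X/def2-TZVP to estimate the one at ωB97M-V/def2-TZVP, give or take 1.1 kcal/mol, as far as that span reaches from the median; such a margin covers the move from one level to the other and says nothing of the error left at the second. Worked on this step, -47.3 kcal/mol plus 1.6 kcal/mol makes -45.7 kcal/mol; the value computed at ωB97M-V/def2-TZVP is -46.3 kcal/mol; the difference, 0.6 kcal/mol, is inside the margin.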